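Student: My barrier for this ring contraction comes from one level only; what do the other levels give for the same saddle point?

Tutor: Let us begin with the molecule, and the numbers can wait a moment. The reactant `C[C:7]1(C)O[CH:3]=[CH:6][C:1]1=O` is a ring of five atoms. C7 carries two methyl groups and is bonded to the ring oxygen on one side and to the carbonyl carbon C1 on the other. C3 also sits next to the ring oxygen and is drawn with a double bond to C6, and C6 is joined to C1. The product `C[C:7]1(C)O[C@@H:3]1[CH:6]=[C:1]=O` keeps the two methyl groups on C7 and keeps the oxygen between C7 and C3, but now these three atoms make up a ring of their own, and a chain of C6, C1 and the carbonyl oxygen hangs from C3.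

Reading one drawing against the other tells us what has to happen. C7-C1 breaks and C7-C3 forms, so C7 moves from one carbon to another. C3-C6 drops to a single bond, and C1-C6 rises to a double bond. At the saddle point the reacting atoms C7, C1, C6 and C3 form a ring of four atoms.

Now to what you asked. The saddle point and the minima on both sides of it were optimised at B3LYP-D3(BJ)/def2-SVP, and each of the other levels is a single point on those structures. Two questions are open. How high is the barrier at each level? And by how much does each of them differ from the level that gave the geometries? Before any energy, the convention: energies are given in electronic energy at B3LYP-D3(BJ)/def2-SVP in the gas phase, unless something else is named, and a barrier is counted from the minimum at the reactant end of the path.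

For the first question, keeping the structures of the saddle point and of the minima on both sides as B3LYP-D3(BJ)/def2-SVP gave them, the barrier in electronic energy above the minimum at the reactant end of the path in the gas phase is 86.2 kcal/mol at B3LYP-D3(BJ)/def2-SVP, 85.9 kcal/mol at B3LYP/def2-SVP, 86.2 kcal/mol at M06-2X/def2-TZVP and 87.5 kcal/mol at ωB97M-V/def2-TZVP.

The reaction energy at the geometry's own level comes out as a reaction energy of 37.0 kcal/mol in electronic energy between the minima at the two ends of the path at B3LYP-D3(BJ)/def2-SVP in the gas phase.

For the second question we take the levels in the same order. To start, set against B3LYP-D3(BJ)/def2-SVP, B3LYP/def2-SVP//B3LYP-D3(BJ)/def2-SVP moves the barrier, counted from the minimum at the reactant end of the path, by 0.4 kcal/mol, which counts as about the same, both in electronic energy in the gas phase. Next, set against B3LYP-D3(BJ)/def2-SVP, M06-2X/def2-TZVP//B3LYP-D3(BJ)/def2-SVP moves the barrier, counted from the minimum at the reactant end of the path, by 0.1 kcal/mol, which counts as about the same, both in electronic energy in the gas phase. Finally, set against B3LYP-D3(BJ)/def2-SVP, ωB97M-V/def2-TZVP//B3LYP-D3(BJ)/def2-SVP raises the barrier, counted from the minimum at the reactant end of the path, by 1.2 kcal/mol, both in electronic energy in the gas phase.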